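`COC(=O)[C:1]1=[C:3](C(C)C)[N:10](C)[C:4](=[O:5])[C:6]1=[O:7]`

Take N10-C4 and C4-C6, the two bonds you have to watch in `COC(=O)[C:1]1=[C:3](C(C)C)[N:10](C)[C:4](=[O:5])[C:6]1=[O:7]>>COC(=O)[C:1](/[C:3](C(C)C)=[N:10]/C)=[C:6]=[O:7].[C-:4]#[O+:5]`. As drawn, from left to right, this step is a loss of carbon monoxide from a pyrrole-2,3-dione to an imidoylketene. What stands on the left? A single five-membered ring, and its ring atoms are one nitrogen and four carbons: two neighbouring carbonyl carbons, and two carbons joined by a double bond. What sits on the ring? C1 carries the methyl ester group, C3 an isopropyl group and N10 a methyl group. C4, bearing O5, lies between N10 and C6, and C6 bears O7. What stands on the right? Two molecules: the open-chain imidoylketene and carbon monoxide. What happens at C4? N10-C4 breaks and C4-C6 breaks, C4 departs with O5 as carbon monoxide, and the ring is gone. C4-O5 rises to a triple bond, drawn with a formal negative charge on C4 and a formal positive charge on O5. And what is new in the chain? No pair of atoms is joined on the right that was apart on the left; what is new there is the bond multiplicity. N10-C3 rises to a double bond, C1-C3 drops to a single bond, and C6-C1 rises to a double bond. C6, a ring carbonyl carbon on the left, is the central carbon of the ketene on the right. Everything here is at B3LYP-D3(BJ)/def2-SVP in the gas phase, the geometries and harmonic frequencies too; in this class one molecule becomes two; the two reaction energies told here are taken between the separate, relaxed molecules of the two sides, as the product side's energy less the reactant side's. This step's reaction energy is 42.4 kcal/mol in electronic energy and 37.4 kcal/mol with zero-point energy: a correction of -5.0 kcal/mol. The correction is a change in zero-point energy, the energy that every vibration keeps even at absolute zero: where one molecule splits, some of its vibrations turn into translation and rotation of the two parts, which takes from the product side's zero-point energy. Taking every class together, over 8,144 computed steps in which one molecule becomes two, none larger than 24 non-hydrogen atoms, -3.8 kcal/mol is the median correction, and from -5.0 kcal/mol to -2.4 kcal/mol lie four in five; without a class to go by, the estimate is the electronic reaction energy less 3.8 kcal/mol, give or take 1.4 kcal/mol. Within the class, over 226 counted steps, the correction has its median at -4.8 kcal/mol; -5.1 kcal/mol to -4.6 kcal/mol holds four of five; this step's own correction lies inside that range. For a further step of the class: take 4.8 kcal/mol off its electronic reaction energy to obtain the one with zero-point energy; margin 0.3 kcal/mol, as far as that range reaches from the median; it is the correction's spread that the margin measures: how accurate the reaction energy is at this level is another matter. On this step the coarser rule gives 38.6 kcal/mol against 37.4 kcal/mol computed: 1.2 kcal/mol apart, inside the coarser rule's margin of 1.4 kcal/mol. With the class's median instead, 42.4 kcal/mol less 4.8 kcal/mol makes 37.6 kcal/mol, 0.2 kcal/mol away from the computed 37.4 kcal/mol, inside the class's margin of 0.3 kcal/mol; here the class's rule comes nearer. B3LYP-D3(BJ)/def2-SVP puts this step's electronic reaction energy too high: on the same geometries ωB97M-V/def2-TZVP gives +31.5 kcal/mol.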